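The forecaster thought first of a diene and an alkene on seeing `COC(=O)[c:3]1c(=O)o[cH:9][cH:4][cH:2]1.N#CC[CH:7]=[CH2:1]>>COC(=O)[C@:3]12C(=O)O[C@H:9]([CH:4]=[CH:2]1)[C@@H:7](CC#N)[CH2:1]2`. The step drawn here, read from left to right, is a Diels-Alder reaction of a 2-pyrone with an alkene. Partner A is `COC(=O)[c:3]1[cH:2][cH:4][cH:9]oc1=O`, which bears C2, C3, C4 and C9, and partner B is `[CH2:1]=[CH:7]CC#N`, which bears C1 and C7.

In partner A the carbons C3, C2, C4 and C9 lie in a row. C3 carries the ester group and stands next to the ring carbonyl, and C9 is attached to the ring oxygen. In partner B, C1 is the unsubstituted end of the alkene and C7 bears the cyanomethyl group. Two bonds form, C3-C1 and C9-C7; C2-C4 rises to a double bond, and C1-C7 drops to a single bond.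

The forecaster expected the two new bonds to develop unevenly. It reasoned, mistakenly, that the ester group and the adjacent lactone carbonyl would make C3 electrophilic, whereas these acceptors make the far end of the diene, C9, the electrophilic one. It judged C1 to be the most nucleophilic end of the alkene, since the cyano group is one carbon removed and should act only inductively. C3-C1 was therefore expected to be the more advanced bond. C9-C7 should be less developed, since it links an oxygen-bearing carbon with the internal alkene carbon that carries the substituent. For the barrier, the forecaster reasoned that this alkene should give only modest orbital matching with the diene. It expected the disruption of the delocalization in the pyrone to be costly, and it expected the ester group at C3 to help by lowering the lowest unoccupied level. The forecaster concluded that the transition state should be central, with the ring only partly disrupted.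

Turning to the calculation, barriers are counted from the complex of the two partners; unless something else is named they are given in electronic energy, in the gas phase, at ωB97M-V/def2-TZVP//B3LYP-D3(BJ)/def2-SVP. Among the frontier orbitals, the gap from the HOMO of partner A to the LUMO of partner B at B3LYP-D3(BJ)/def2-SVP, 6.5 eV, is larger than the gap from the HOMO of partner B to the LUMO of partner A at B3LYP-D3(BJ)/def2-SVP, 5.4 eV. The energy of the saddle point can be split by partner: the 22.3 kcal/mol of electronic energy to distort partner A, the 13.4 kcal/mol of electronic energy to distort partner B and the electronic interaction energy of -20.6 kcal/mol between them add up to the barrier of 15.1 kcal/mol in electronic energy above the separated molecules at B3LYP-D3(BJ)/def2-SVP in the gas phase. The height that the calculation assigns to the step is a 27.5 kcal/mol barrier in electronic energy above the complex of the two partners at ωB97M-V/def2-TZVP//B3LYP-D3(BJ)/def2-SVP in the gas phase. The blind forecast of 26.0 kcal/mol for the barrier in electronic energy above the complex of the two partners at ωB97M-V/def2-TZVP//B3LYP-D3(BJ)/def2-SVP in the gas phase came out 1.5 kcal/mol too low, which counts as a hit. Beyond the saddle point lies a -24.5 kcal/mol reaction energy in electronic energy between the minima at the two ends of the path at ωB97M-V/def2-TZVP//B3LYP-D3(BJ)/def2-SVP in the gas phase.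

Next comes the geometry. The path has a single stage. The optimised saddle point has a C3-C1 distance of 2.24 Å at the transition state. On this distance, the forecast of 2.15 Å for C3-C1 came out 0.09 Å too short, which counts as a hit. At the other end of the diene the structure has a C9-C7 distance of 2.16 Å. The forecast of 2.45 Å for C9-C7 came out 0.29 Å too long. In the finished bicycle the same two contacts stand at a C3-C1 distance of 1.57 Å at the product end of the path and a C9-C7 distance of 1.55 Å.

What remains is how far the bonding has moved. For this question, charges are IAO charges and bond orders are Wiberg bond orders in the IAO basis, at B3LYP-D3(BJ)/def2-SVP. The saddle point shows C3-C1 with a bond order of 0.36 at the transition state and C9-C7 with a bond order of 0.41. C9-C7 and C3-C1 are about equally far along at the transition state. The forecast that C3-C1 would be the more advanced bond does not hold. Within the ring of partner A the calculation has C2-C4 with a bond order of 1.53 at the transition state, C3-C2 with a bond order of 1.30 and C4-C9 with a bond order of 1.32. Partner B keeps C1-C7 with a bond order of 1.47. Between the two molecules, partner A has taken up 0.04 e of charge at the transition state, and partner B has given up 0.04 e of charge at the transition state. Measured against the product, C3-C1 has covered 38% of the way to its product bond order at the transition state, and C9-C7 has covered 42% of the way to its product bond order. The two forming bonds have made 40% of their change in bond order on average. The blind forecast that the transition state would be central holds: the transition state is central.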